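Notes to self on the double hydrogen transfer between `[H]/N=C1/[NH:3][CH:2]1C` and `[CH2:6]=[N:5]C`. The bonds that change as drawn: C6-H3 forms and N5-H2 forms, while H3-N3 breaks and H2-C2 breaks. With labels the whole thing is `C[N:5]=[CH2:6].[H]/N=C1/[NH:3][CH:2]1C>>[H]/N=c1/[n:3][c:2]1C.C[NH:5][CH3:6]`.

Reading the drawings. The hydrogen source `[H]/N=C1/[NH:3][CH:2]1C` is a three-membered ring. N3 carries H3, the neighbouring ring carbon C2 carries H2 and a methyl group, and the third ring atom bears the exocyclic imine. The other molecule, `C[N:5]=[CH2:6]`, has a double bond between N5 and the methylene carbon C6. H2 goes from C2 to N5, and H3 goes from N3 to C6. That turns the imine into the amine `C[NH:5][CH3:6]`, where C6-N5 drops to a single bond, and it leaves `[H]/N=c1/[n:3][c:2]1C` with two hydrogens gone from adjacent ring atoms. Count round the reacting atoms: C2, H2, N5, C6, H3, N3, and back to C2. At the transition state they make a ring of six atoms.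

Questions I want answered as I walk along the path. Where along the bond changes does the transition state lie? Do the two hydrogens move together, or one after the other? How high is the top?

Conventions, so I do not have to repeat them: barriers are counted from the complex of the two partners; unless something else is named they are given in electronic energy, in the gas phase, at B3LYP-D3(BJ)/def2-SVP. Also, the bond orders are of Wiberg's kind, in the IAO basis and the charges are IAO charges.

Start at the reactant end and look at how the two hydrogens stand between their old and new partners. The calculation finds that at 3% of the stretch of the path in which the bonds change the electronic energy at B3LYP-D3(BJ)/def2-SVP in the gas phase is 22.0 kcal/mol above the complex of the two partners, with C6-H3 at 1.89 Å (bond order 0.05), N5-H2 at 1.67 Å (0.10), H3-N3 at 1.04 Å (0.85), H2-C2 at 1.11 Å (0.81).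

Next thing to check is the top of the profile. As for its position, the transition state lies at 44% of the stretch of the path in which the bonds change. There I look at each hydrogen in turn, H2 between C2 and N5, then H3 between N3 and C6. In the optimised structure, at 44% of the stretch of the path in which the bonds change the electronic energy at B3LYP-D3(BJ)/def2-SVP in the gas phase is 45.0 kcal/mol above the complex of the two partners, with C6-H3 at 1.51 Å (bond order 0.30), N5-H2 at 1.13 Å (0.66), H3-N3 at 1.17 Å (0.62), H2-C2 at 1.59 Å (0.24).

Which of the two transfers has come further at that point? For the carbon-bound hydrogen against the nitrogen-bound one, at the transition state, H2-C2 is further along than H3-N3. On the side of the new bonds, at the transition state, C6-H3 is less advanced than N5-H2.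

Does that carry over to the whole path? Computed along it, along the path H2-C2 changes before H3-N3, and along the path C6-H3 lags behind N5-H2. Is there any stop in between? By the profile, the path has a single stage.

Now the height. The top of the path corresponds to a 45.0 kcal/mol barrier in electronic energy above the complex of the two partners at B3LYP-D3(BJ)/def2-SVP in the gas phase. A single point on the same geometry comes out as a 53.8 kcal/mol barrier in electronic energy above the complex of the two partners at ωB97M-V/def2-TZVP//B3LYP-D3(BJ)/def2-SVP in the gas phase.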